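Student: When `[CH2-][N+]#Cc1ccccc1` meets `C#Cc1ccc(Br)cc1`, which carbon ends up bonded to which?

Tutor: Does the calculation separate the two possible pairings of these carbons? Begin by reading the atoms off the drawings. In `c1ccc([C:8]#[N+:2][CH2-:6])cc1`, C8 carries the phenyl ring and is triply bonded to N2, and N2 carries the methylene end, C6. In `Brc1ccc([C:9]#[CH:3])cc1`, C9 carries the bromophenyl ring and is triply bonded to C3, which bears a hydrogen. C8 and C6 are the reacting ends of one molecule, and C9 and C3 are the reacting ends of the other. Two pairings exist.

The first one is drawn as `c1ccc([C:8]#[N+:2][CH2-:6])cc1.Brc1ccc([C:9]#[CH:3])cc1>>Brc1ccc([C:9]2=[CH:3][CH2:6][N:2]=[C:8]2c2ccccc2)cc1`. Here C8-C9 forms and C6-C3 forms. Call this the substituted carbon at substituted carbon path, after C8 and C9, which each bear a ring. The second one is drawn as `c1ccc([C:8]#[N+:2][CH2-:6])cc1.Brc1ccc([C:9]#[CH:3])cc1>>Brc1ccc([C:9]2=[CH:3][C:8](c3ccccc3)=[N:2][CH2:6]2)cc1`. Here C8-C3 forms and C6-C9 forms. Call this the substituted carbon at unsubstituted carbon path, after C8, which bears a ring, and C3, which bears a hydrogen.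

Each product holds a five-membered ring. In both products, C9 and C3 are joined by a double bond, and so are C8 and N2. The two products differ in what stands next to what around the ring.

That leaves three open questions. How far have the new bonds come at each transition state? What barrier does each path have? And what sets the two transition states apart?

Take the paths one at a time, beginning with the new bonds. Bond orders are Wiberg bond orders in the IAO basis, at B3LYP-D3(BJ)/def2-SVP. The substituted carbon at substituted carbon path has a saddle point with lengths of 2.58 Å for C8-C9 and 2.38 Å for C6-C3 at the transition state of the substituted carbon at substituted carbon path. The two forming bonds have made 18% of their change in bond order on average.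

Now turn to the other pairing. The substituted carbon at unsubstituted carbon path has a saddle point with lengths of 2.33 Å for C8-C3 and 2.67 Å for C6-C9 at the transition state of the substituted carbon at unsubstituted carbon path. The two forming bonds have made 18% of their change in bond order on average.

Where on its path does each saddle point stand? The transition state is early in both paths.

Next come the energies. What follows is electronic energy at ωB97M-V/def2-TZVP on geometries from B3LYP-D3(BJ)/def2-SVP in the gas phase wherever nothing else is named, with each barrier counted from the separated molecules. For the two paths from the common start, the barrier in electronic energy above the separated molecules at ωB97M-V/def2-TZVP//B3LYP-D3(BJ)/def2-SVP in the gas phase on the substituted carbon at substituted carbon path, 7.5 kcal/mol, and that on the substituted carbon at unsubstituted carbon path, 7.9 kcal/mol, are about the same. The barrier in electronic energy above the separated molecules at ωB97M-V/def2-TZVP//B3LYP-D3(BJ)/def2-SVP in the gas phase of the substituted carbon at unsubstituted carbon path and that of the substituted carbon at substituted carbon path lie 0.4 kcal/mol apart, which counts as about the same. On the pairing you asked about, the substituted carbon at substituted carbon path and the substituted carbon at unsubstituted carbon path lie too close to name a winner.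

What, then, can be compared at the two saddle points? Start with the overall progress of the new bonds. The mean share of their change in bond order that the two forming bonds have made at the transition state of the substituted carbon at substituted carbon path, 18%, and that at the transition state of the substituted carbon at unsubstituted carbon path, 18%, are about the same. Then ask how evenly each pair of new bonds is forming. The synchronicity at the transition state of the substituted carbon at substituted carbon path, 0.68, is smaller than that at the transition state of the substituted carbon at unsubstituted carbon path, 0.82.

Where do the two products end up? The reaction energy in electronic energy between the separate, relaxed molecules of the two sides at ωB97M-V/def2-TZVP//B3LYP-D3(BJ)/def2-SVP in the gas phase on the substituted carbon at substituted carbon path, -95.3 kcal/mol, is higher than that on the substituted carbon at unsubstituted carbon path, -97.0 kcal/mol.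

One further pair of barriers remains to be set beside the first. The barrier in electronic energy above the separated molecules at B3LYP-D3(BJ)/def2-SVP in the gas phase on the substituted carbon at substituted carbon path, 2.3 kcal/mol, is lower than that on the substituted carbon at unsubstituted carbon path, 4.1 kcal/mol.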